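`Fc1ccc(/[CH:9]=[CH:1]\[O:6][CH2:8][CH:4]=[CH2:2])cc1`

C9-C2 forms and O6-C8 breaks, and in the same step four further bonds change: C1-O6 rises to a double bond, C8-C4 rises to a double bond, C9-C1 drops to a single bond, and C4-C2 drops to a single bond. The reactant is `Fc1ccc(/[CH:9]=[CH:1]\[O:6][CH2:8][CH:4]=[CH2:2])cc1`, an ether whose oxygen, O6, links two carbon chains. On one side, O6 is bonded to C1, which carries one hydrogen and is doubly bonded to C9; this double bond is drawn (Z). C9 carries one hydrogen and a benzene ring, and that ring has a fluorine atom para to its point of attachment. On the other side, O6 is bonded to the methylene carbon C8. C8 is bonded to C4, which carries one hydrogen and is doubly bonded to C2, a terminal methylene carbon. The atoms C9, C1, O6, C8, C4 and C2 make up the reacting ring of six atoms at the saddle point, and the shape of this ring in the calculation is a chair. Among these atoms, C9 alone carries a carbon group outside the ring of reacting atoms, the fluorinated benzene ring. The product is `Fc1ccc([C@@H:9]([CH2:2][CH:4]=[CH2:8])[CH:1]=[O:6])cc1`. C1 and O6 now form an aldehyde group, and C1 keeps its hydrogen. That aldehyde group stands on C9, which is drawn as a stereocentre with one configuration and carries four different groups: its hydrogen, the fluorinated ring, the aldehyde group and C2. C2 is now a methylene carbon bonded to C9 and C4, while C4 and C8 form a terminal alkene with C8 as its methylene end. Read along the product, the chain runs from O6 through C1, C9, C2 and C4 to C8. The fluorinated ring remains on C9, with its fluorine atom still para to that attachment. 51 reactions that we have computed ourselves make up a card of this reaction's class: each, as drawn, a Claisen-type [3,3]-sigmatropic rearrangement of an allyl vinyl or allyl aryl ether, sulfide or amine, each with a path that joins its two ends; all of them are computed here along the path that passes through a chair-shaped saddle point, start from a 1-substituted allyl vinyl ether, and vary in the (Z) group on the end carbon of the vinyl part. The level is ωB97M-V/def2-TZVP//B3LYP-D3(BJ)/def2-SVP in the gas phase, the energies are electronic, and a barrier counts from the minimum at the reactant end of the path. From 29.6 kcal/mol to 32.0 kcal/mol run the middle eight tenths of the card's barriers; the median of all is 31.1 kcal/mol. The card's test on itself: each member is left out in turn and given the median of the others; the mean absolute error is 0.8 kcal/mol, and 94% of the estimates lie within two kcal/mol. For this reaction the estimate, the median of the other members, is 31.1 kcal/mol. The barrier from the calculation itself is 31.3 kcal/mol. Against the card's middle eight tenths this barrier lies inside the span. The estimate is 0.2 kcal/mol too low; this miss is smaller than the card's mean error, 0.8 kcal/mol. At the saddle point, for C9-C2 eight of ten of the card's reactions have 2.38 Å to 2.48 Å, the card estimates 2.42 Å, and the calculation gives 2.47 Å; for O6-C8 eight of ten of the card's reactions have 1.93 Å to 2.01 Å, the card estimates 1.98 Å, and the calculation gives 2.01 Å. The saddle point is central, judged by how far the bond changes have come.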